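`[CH2:2]=[NH+:6][CH2-:3].C[CH:4]=[CH2:7]`

Exam question: what does exchanging the methyl group on C4 of the alkene for a cyanomethyl group do to the barrier and the transition state of the ring closure with the dipole `[CH2:2]=[NH+:6][CH2-:3]`?

Both reactions keep the same dipole, the same two alkene carbons and the same set of new bonds. C2-C7 forms, C3-C4 forms, and a five-membered ring closes. C2-N6 drops to a single bond, and C7-C4 drops to a single bond. The methyl member runs as `[CH2:2]=[NH+:6][CH2-:3].C[CH:4]=[CH2:7]>>C[C@H:4]1[CH2:3][NH:6][CH2:2][CH2:7]1`, and the cyanomethyl member runs as `[CH2:2]=[NH+:6][CH2-:3].N#CC[CH:4]=[CH2:7]>>N#CC[C@@H:4]1[CH2:3][NH:6][CH2:2][CH2:7]1`.

The one change stands on C4, an atom that gains a bond in this step. In the cyanomethyl member, the cyano group is attached to C4 through a methylene carbon, and the cyano group itself touches no reacting atom. Two questions are open. How high is the barrier in each member, and what happens at each of the two new bonds?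

For the energies, energies are given in electronic energy at ωB97M-V/def2-TZVP//B3LYP-D3(BJ)/def2-SVP in the gas phase and a barrier is counted from the separated molecules, unless something else is named. Each member's transition state is the exo one; the endo paths are not compared here. In the calculation, from the methyl member to the cyanomethyl member the barrier in electronic energy above the separated molecules at ωB97M-V/def2-TZVP//B3LYP-D3(BJ)/def2-SVP in the gas phase goes down by 3.8 kcal/mol, from 1.5 kcal/mol to -2.3 kcal/mol.

Now the transition states. The group stands on C4. The next bond to ask about is C3-C4, the new bond at that carbon. In the optimised structures, C3-C4 at the transition state of the methyl member, 2.50 Å, is shorter than that bond at the transition state of the cyanomethyl member, 2.56 Å.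

What of C2-C7, at the other end of the alkene? Here C2-C7 at the transition state of the methyl member, 2.47 Å, and C3-C4, 2.50 Å, are about the same, and C2-C7 at the transition state of the cyanomethyl member, 2.47 Å, is shorter than C3-C4, 2.56 Å.

How far has each new bond come? On the measure used here, bond orders are Wiberg bond orders in the IAO basis, at B3LYP-D3(BJ)/def2-SVP. For the two bonds, at the transition state of the methyl member, C2-C7 and C3-C4 are about equally far along, and C2-C7 and C3-C4 are about equally far along at the transition state of the cyanomethyl member. Setting the members side by side, the two members are about the same in the C2-C7 distance, the share of its change in bond order that C2-C7 has made and the share of its change in bond order that C3-C4 has made, all at the transition state. As for the place on the path, the transition state is early in both members.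

The path ends at the saturated rings `C[C@@H]1CCNC1` and `N#CC[C@H]1CCNC1`. The calculation finds that the reaction energy in electronic energy between the separate, relaxed molecules of the two sides at ωB97M-V/def2-TZVP//B3LYP-D3(BJ)/def2-SVP in the gas phase for the cyanomethyl member, -73.9 kcal/mol, is lower than that for the methyl member, -72.0 kcal/mol.

Does the C3-C4 distance at the transition state go along with the barrier in this pair?

In this pair the lower barrier in electronic energy above the separated molecules at ωB97M-V/def2-TZVP//B3LYP-D3(BJ)/def2-SVP in the gas phase goes with the longer C3-C4 distance at the transition state.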